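What could the forecaster see? Only the drawn structures, the four bonds that change, and the questions asked. It saw no geometry and no energy. I put myself in that position and look at `C[N:9]([OH:8])[C@@H:7](C)[OH:6]>>C[N:9]([OH:6])[C@H:7](C)[OH:8]`.

I read the reactant, `C[N:9]([OH:8])[C@@H:7](C)[OH:6]`. N9 carries a methyl group and the hydroxyl oxygen O8. C7 sits next to N9 and carries a methyl group and the hydroxyl oxygen O6. I read the product, `C[N:9]([OH:6])[C@H:7](C)[OH:8]`. Now O6 is on N9 and O8 is on C7. So the two hydroxyl groups have changed places. N9-O8 breaks and C7-O6 breaks. N9-O6 forms and C7-O8 forms. The four reacting atoms make a ring of four at the saddle point. The stereocentre C7 is drawn with the opposite sense in the product.

Now the forecaster's line of thought. The forecaster reasoned that reactant and product differ only by inversion at C7. It reasoned that a symmetric exchange should put the transition state in the middle, so that it would be central. The forecaster argued that the breaking and the forming nitrogen-oxygen contacts should then have equal length. It thought that each partial bond would be stretched beyond a normal nitrogen-oxygen single bond, and it guessed one common value for both. On the barrier, the forecaster judged such an exchange to be costly, since two sigma bonds would be partly broken while the new ones would be only partly made. It expected some relief from the oxygen lone pairs and from the two methyl groups. It guessed a barrier in the range that it thought typical of group exchanges across a bond.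

I commit to that and turn to the computed saddle point.

The saddle point and the energies are the RGD1 data set's: electronic energies at B3LYP-D3/TZVP in the gas phase, each side as the set optimised it. The set assigned the saddle point to this reaction with a trained classifier and reports no path followed from it at a DFT level. Bond orders (Wiberg, IAO basis) and IAO charges are ours, at B3LYP-D3(BJ)/def2-SVP on the set's geometries.

I take the nitrogen side of the ring. The optimised saddle point has an N9-O6 distance of 1.97 Å at the transition state. For this forming contact, the forecast of 1.95 Å for N9-O6 is 0.02 Å shorter than the calculated value and counts as a hit. Its partner on nitrogen comes next, and the geometry shows an N9-O8 distance of 1.97 Å. The forecast of 1.95 Å for N9-O8 is 0.02 Å shorter than the calculated value and counts as a hit.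

I move to the carbon side. There I find a C7-O8 distance of 1.92 Å and a C7-O6 distance of 1.91 Å.

How far has each bond come? On the breaking pair: N9-O8 stands at 62% of its change in bond order, and C7-O6 stands at 62% of its change in bond order. On the forming pair: N9-O6 stands at 38% of its change in bond order, and C7-O8 stands at 36% of its change in bond order. Over the whole ring, the four forming and breaking bonds have made 50% of their change in bond order on average. As to where the saddle point lies, the blind forecast that the transition state would be central holds: the saddle point is central.

Now the energies. The exchange has a reaction energy that comes to 0.0 kcal/mol. The way back has a 71.7 kcal/mol reverse barrier above the product. The forward climb is a barrier above the reactant that comes to 71.7 kcal/mol. Against that height, the blind forecast of 45.0 kcal/mol for the barrier lies 26.7 kcal/mol under the calculated value.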